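`[N-:2]=[N+:3]=[O:7].COC(=O)c1ccc([C:5]#[CH:6])cc1`

Two bonds have to be made, O7-C5 and N2-C6, and no bond is drawn as breaking outright: `[N-:2]=[N+:3]=[O:7].COC(=O)c1ccc([C:5]#[CH:6])cc1>>COC(=O)c1ccc(-[c:5]2[o:7][n:3][n:2][cH:6]2)cc1`. The step drawn here, read from left to right, is a 1,3-dipolar cycloaddition of nitrous oxide to an alkyne.

Let us read the board slowly. In the left-hand molecule, N3 stands in the middle, with N2 at one end and O7 at the other. On the alkyne, C5 carries the benzene ring with the ester group, and C6 carries a hydrogen. So O7 goes to the carbon that bears the ring, and N2 goes to the carbon that bears the hydrogen. In the product, C5, C6, N2, N3 and O7 make up a new ring of five atoms.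

The saddle point and the minima on both sides were optimised at B3LYP-D3(BJ)/def2-SVP in the gas phase. At the saddle point the reacting atoms form a ring of five atoms. We have two questions for the board. How high is that saddle point? And how far does the number differ from one level to the next, with every geometry kept as optimised?

Unless something else is named, barriers are counted from the separated molecules and given in electronic energy, in the gas phase, at B3LYP-D3(BJ)/def2-SVP. We begin at the geometry's own level, where the calculation arrives at a barrier of 23.3 kcal/mol at B3LYP-D3(BJ)/def2-SVP in the gas phase, in electronic energy, above the separated molecules. For the two ends of the step we write down a reaction energy of -45.6 kcal/mol at B3LYP-D3(BJ)/def2-SVP in the gas phase, in electronic energy, between the separate, relaxed molecules of the two sides.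

Now come the single points on those geometries. What happens when we leave the dispersion term out? The saddle point then carries a barrier of 27.5 kcal/mol at B3LYP/def2-SVP//B3LYP-D3(BJ)/def2-SVP in the gas phase, in electronic energy, above the separated molecules. Its partner for the two ends is a reaction energy of -41.7 kcal/mol at B3LYP/def2-SVP//B3LYP-D3(BJ)/def2-SVP in the gas phase, in electronic energy, between the separate, relaxed molecules of the two sides. At B3LYP-D3(BJ)/def2-SVP, in electronic energy, the D3(BJ) dispersion term lowers the barrier, counted from the separated molecules, by 4.2 kcal/mol.

Let us bring in another functional on the same basis set. The board now reads a barrier of 23.7 kcal/mol at PBE0-D3(BJ)/def2-SVP//B3LYP-D3(BJ)/def2-SVP in the gas phase, in electronic energy, above the separated molecules, and for the ends of the step we note a reaction energy of -51.5 kcal/mol at PBE0-D3(BJ)/def2-SVP//B3LYP-D3(BJ)/def2-SVP in the gas phase, in electronic energy, between the separate, relaxed molecules of the two sides. From B3LYP-D3(BJ)/def2-SVP to PBE0-D3(BJ)/def2-SVP//B3LYP-D3(BJ)/def2-SVP the barrier, counted from the separated molecules, moves by 0.4 kcal/mol: the two values count as about the same; both barriers are in electronic energy in the gas phase.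

What about a further functional, still on that basis set? Here we find a barrier of 28.1 kcal/mol at ωB97X-D/def2-SVP//B3LYP-D3(BJ)/def2-SVP in the gas phase, in electronic energy, above the separated molecules. The two ends stand at a reaction energy of -48.9 kcal/mol at ωB97X-D/def2-SVP//B3LYP-D3(BJ)/def2-SVP in the gas phase, in electronic energy, between the separate, relaxed molecules of the two sides. From B3LYP-D3(BJ)/def2-SVP to ωB97X-D/def2-SVP//B3LYP-D3(BJ)/def2-SVP the barrier, counted from the separated molecules, rises by 4.8 kcal/mol; both barriers are in electronic energy in the gas phase.

The remaining two levels share one functional and differ in basis set. We take the first of them and obtain a barrier of 27.1 kcal/mol at M06-2X/6-31G(d)//B3LYP-D3(BJ)/def2-SVP in the gas phase, in electronic energy, above the separated molecules. Its figure for the ends is a reaction energy of -52.0 kcal/mol at M06-2X/6-31G(d)//B3LYP-D3(BJ)/def2-SVP in the gas phase, in electronic energy, between the separate, relaxed molecules of the two sides. From B3LYP-D3(BJ)/def2-SVP to M06-2X/6-31G(d)//B3LYP-D3(BJ)/def2-SVP the barrier, counted from the separated molecules, rises by 3.8 kcal/mol; both barriers are in electronic energy in the gas phase.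

What do we see on the other basis set? The calculation yields a barrier of 32.1 kcal/mol at M06-2X/def2-TZVP//B3LYP-D3(BJ)/def2-SVP in the gas phase, in electronic energy, above the separated molecules. Beside it we write a reaction energy of -42.9 kcal/mol at M06-2X/def2-TZVP//B3LYP-D3(BJ)/def2-SVP in the gas phase, in electronic energy, between the separate, relaxed molecules of the two sides. From B3LYP-D3(BJ)/def2-SVP to M06-2X/def2-TZVP//B3LYP-D3(BJ)/def2-SVP the barrier, counted from the separated molecules, rises by 8.8 kcal/mol; both barriers are in electronic energy in the gas phase.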